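`C[C:4]1(C)[N:8]=[N:2][C:6]2(CCC2)[S:5]1`

C4-N8 and N2-C6 are the bonds to break in `C[C:4]1(C)[N:8]=[N:2][C:6]2(CCC2)[S:5]1>>C[C:4](C)=[S+:5][C-:6]1CCC1.[N:8]#[N:2]`, and no new bond joins atoms that were apart. The step drawn here, read from left to right, is a loss of dinitrogen from a 2,5-dihydro-1,3,4-thiadiazole to a reactive thiocarbonyl ylide, which goes on to a thiirane in the Barton-Kellogg olefination. Reactant first, `C[C:4]1(C)[N:8]=[N:2][C:6]2(CCC2)[S:5]1`: one five-membered ring, which reads C4, N8, N2, C6, S5 and closes back on C4. N8 and N2 share a double bond, N8 holds on to C4 and N2 to C6, and S5 bridges those two carbons on the other side of the ring. C4 carries two methyl groups. C6 is a spiro atom, shared with a cyclobutane whose other three ring atoms are methylene carbons. Neither C4 nor C6 bears a hydrogen, and each has four neighbours, all of them heavy atoms. S5 stands in neither of the two bonds to break. On the right, the five-membered ring is gone and the two nitrogens stand apart as `[N:8]#[N:2]`, where N8-N2 rises to a triple bond. The other product is `C[C:4](C)=[S+:5][C-:6]1CCC1`, in which C4-S5 rises to a double bond. S5 now bears a formal positive charge and C6 a formal negative charge. C4 and C6 are each down to three neighbours. B3LYP-D3(BJ)/def2-SVP for energies, geometries and harmonic frequencies alike, an ideal gas at 298.15 K and 1 atm; in this class one molecule passes through the saddle point, and barriers count from the reactant at its lowest located minimum. Three terms lead from the electronic barrier to the free energy of activation: zero-point energy, thermal enthalpy, and minus the temperature times the entropy, each as a change. A correction of -3.2 kcal/mol leads from this step's barrier of 30.1 kcal/mol in electronic energy to 26.9 kcal/mol in free energy. One molecule keeps its translation and nearly all its rotation: the entropy term alone comes to -0.9 kcal/mol. A median correction of -2.4 kcal/mol comes from 36 counted steps of the class; the range -3.5 kcal/mol to -1.8 kcal/mol covers four of five; the step told here lies inside that range. To estimate a further step of this class, take 2.4 kcal/mol off its electronic barrier and expect to be within 1.1 kcal/mol, as for at least four in five counted steps. Applied here the rule yields 27.7 kcal/mol, the calculation 26.9 kcal/mol; that leaves 0.8 kcal/mol, which is inside the margin.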